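Question: how high is the barrier, and what does the transition state look like, when `[O+:1]#[C:9][NH:8][O-:7]` takes a methyl group from `C=[C:2](C)[CH3:6]` and gives `C=C(C)ONC(C)=O`?

The forecaster thought of a group transfer in which one molecule pushes itself between an alkene carbon and its methyl group. The drawn structures give the frame. Partner A is `[O+:1]#[C:9][NH:8][O-:7]`, which bears O1, O7, N8 and C9, and partner B is `C=[C:2](C)[CH3:6]`, which bears C2 and C6. In the labelled reaction `C=[C:2](C)[CH3:6].[O+:1]#[C:9][NH:8][O-:7]>>C=[C:2](C)[O:7][NH:8][C:9](=[O:1])[CH3:6]` the bond C2-O7 forms, the bond C6-C9 forms, and the bond C6-C2 breaks. The reacting atoms C2, C6, C9, N8 and O7 make up a ring of five atoms at the transition state.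

The forecaster reasoned that a methyl group on a trigonal alkene carbon would have no tendency to leave. It reasoned that the carbon-carbon bond to be given up should be strong and unpolarised, and that no cationic or radical centre would be there to drive a migration. The oxygen of the other molecule was thought to be a weak nucleophile toward an unactivated alkene. On the other side of the ledger, the forecaster judged the acceptor carbon to be strongly electrophilic, and it expected a payoff from the new carbonyl group. The barrier should nevertheless be set by stretching one strong bond while two new ones are only partly made, and the forecaster expected it to lie very high. For the geometry, the forecaster pictured the new carbon-oxygen bond as still long and the methyl-carbon bond as stretched past its normal length. The transition state should then sit midway along the path.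

Now to the computed geometry. The bond to be given up starts with C6-C2 measuring 1.51 Å at the reactant end of the path, and the optimised saddle point has C6-C2 measuring 1.81 Å at the transition state. The forecast of 2.05 Å for C6-C2 was 0.24 Å too long. The new bond to oxygen appears there with C2-O7 measuring 2.04 Å, against C2-O7 measuring 1.39 Å at the product end of the path. On this distance, the blind forecast of 2.00 Å for C2-O7 at the transition state was 0.04 Å too short, which counts as a hit. The third bond of the exchange shows C6-C9 measuring 1.72 Å.

How far has each bond come? A convention is needed here: by bond order is meant the Wiberg bond order in the IAO basis, by charge the IAO charge, at B3LYP-D3(BJ)/def2-SVP. In these terms C2-O7 has covered 33% of the way to its product bond order at the transition state, and C6-C9 has covered 63% of the way to its product bond order. For the breaking bond, C6-C2 has covered 39% of the way to its product bond order. Over the whole set, the three forming and breaking bonds have made 45% of their change in bond order on average. As to where the saddle point lies, the blind forecast that the transition state would be central holds: the transition state is central.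

What remains is the height of the barrier. The convention for energies comes in at this point: unless something else is named, an energy here is an electronic energy at ωB97M-V/def2-TZVP on geometries from B3LYP-D3(BJ)/def2-SVP in the gas phase, and a barrier is counted from the separated molecules. Splitting the climb between the two molecules, the 25.0 kcal/mol of electronic energy to distort partner A, the 58.1 kcal/mol of electronic energy to distort partner B and the electronic interaction energy of -34.7 kcal/mol between them add up to the barrier of 48.4 kcal/mol in electronic energy above the separated molecules at B3LYP-D3(BJ)/def2-SVP in the gas phase. Between the two costs of distortion, the electronic distortion energy of partner B at B3LYP-D3(BJ)/def2-SVP in the gas phase, 58.1 kcal/mol, is larger than that of partner A, 25.0 kcal/mol. The final energy evaluation leads to a barrier in electronic energy above the separated molecules at ωB97M-V/def2-TZVP//B3LYP-D3(BJ)/def2-SVP in the gas phase that comes to 53.8 kcal/mol. Regarding that height, the blind forecast of 60.0 kcal/mol for the barrier in electronic energy above the separated molecules at ωB97M-V/def2-TZVP//B3LYP-D3(BJ)/def2-SVP in the gas phase was 6.2 kcal/mol too high.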